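At the reactant end of the path stand two partners, the carbonyl oxide `CC(C)=[O+][O-]` and the amine `CNCCC#N`. The step as drawn, with the reacting atoms labelled, is `C[C:2](C)=[O+:9][O-:4].C[NH:5]CCC#N>>C[C:2](C)([O:9][OH:4])[N:5](C)CCC#N`. The step drawn here, read from left to right, is an addition of an N-H bond across a carbonyl oxide.

In the carbonyl oxide, C2 carries two methyl groups and a double bond to O9; O9 bears the formal positive charge and is joined to the terminal O4, which bears the formal negative charge. In the amine, N5 carries a methyl group, a two-carbon chain that ends in the cyano group, and the hydrogen H5. On the right-hand side, C2 holds its two methyl groups, O9 and N5, while O9 is joined to O4 and O4 to the former H5, so the formal charges are gone. Reading the two sides against each other gives the changes. C2-N5 forms, O4-H5 forms and N5-H5 breaks: two bonds form and one breaks. C2-O9 drops to a single bond. H5 thus passes from N5 to O4. The cyano group is drawn alike on both sides.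

Two matters stay open from the drawing alone: the height of the climb and the spacing of the bond changes. Energies and bond orders settle them. As a convention, unless something else is named, barriers are counted from the complex of the two partners and given in electronic energy, in the gas phase, at B3LYP-D3(BJ)/def2-SVP. Likewise, the bond orders are of Wiberg's kind, in the IAO basis.

Where along the stretch in which the bonds change does the transition state lie? 47% of the stretch of the path in which the bonds change lies before the transition state. The bonds to look at there are C2-N5, O4-H5 and N5-H5: at 47% of the stretch of the path in which the bonds change, the electronic energy at B3LYP-D3(BJ)/def2-SVP in the gas phase is 6.6 kcal/mol above the complex of the two partners, with C2-N5 at 2.03 Å (bond order 0.40), O4-H5 at 1.59 Å (0.21), N5-H5 at 1.09 Å (0.69). The climb to this saddle point comes out as a 6.6 kcal/mol barrier in electronic energy above the complex of the two partners at B3LYP-D3(BJ)/def2-SVP in the gas phase. Beside it stands a 7.2 kcal/mol barrier in electronic energy above the complex of the two partners at ωB97M-V/def2-TZVP//B3LYP-D3(BJ)/def2-SVP in the gas phase.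

How far have the three bonds C2-N5, O4-H5 and N5-H5 come at the transition state? Early or late is judged here by the bond orders: on average the three forming and breaking bonds have come 26% of their way at the transition state (early under 40%, late over 60%), which makes it early; the place on the way, in per cent of the stretch, is a second measure. Which has come further, C2-N5 or O4-H5? At the transition state, O4-H5 is less advanced than C2-N5. And how does C2-N5 stand beside N5-H5? At the transition state, C2-N5 is further along than N5-H5. Do the two bonds at H5, O4-H5 and N5-H5, change together or one after the other? Along the path O4-H5 and N5-H5 change together. Along the path the bonds change in one stage.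

Then the bonds to look at once more are C2-N5, O4-H5 and N5-H5: at 99% of the stretch of the path in which the bonds change, the electronic energy at B3LYP-D3(BJ)/def2-SVP in the gas phase is 21.0 kcal/mol below the complex of the two partners, with C2-N5 at 1.53 Å (bond order 0.93), O4-H5 at 0.99 Å (0.77), N5-H5 at 1.80 Å (0.11). The path goes on beyond the point at 99% of that stretch: the energy there is still 3.3 kcal/mol above the minimum at the product end of the path. Overall the calculation gives a -24.3 kcal/mol reaction energy in electronic energy between the minima at the two ends of the path at B3LYP-D3(BJ)/def2-SVP in the gas phase.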